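How far along its path does the saddle point of this step lie, and where does that place the step among the others of its class?

At the reactant end of the path, before any bond has started to change, there is one molecule, `O=C1O[C@@H]2C=C[C@@]1(F)C(c1ccc(C(F)(F)F)cc1)=C2`, and the step as drawn, with labels on the reacting atoms, is `O=[C:9]1[O:3][C@@H:6]2[CH:7]=[CH:5][C@@:8]1(F)[C:2](c1ccc(C(F)(F)F)cc1)=[CH:11]2>>O=[C:9]=[O:3].FC(F)(F)c1ccc(-[c:2]2[c:8](F)[cH:5][cH:7][cH:6][cH:11]2)cc1`. The step drawn here, read from left to right, is a retro-Diels-Alder loss of carbon dioxide from the bicyclic adduct of a 2-pyrone and an alkyne.

The reactant is read atom by atom. C9 is the carbonyl carbon of a lactone: it carries its own exocyclic oxygen and is single-bonded to the ring oxygen O3 and to the carbon C8. O3 is bonded to C6. C6 and C8 are the two bridgeheads of the bicycle, and three bridges of two atoms each link them: O3 and C9; C7 and C5, joined by a double bond; C11 and C2, joined by a double bond. Each pair of bridges closes a six-membered ring as drawn.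

The groups on these atoms are few. C8 bears fluorine, and its other three bonds go to C9, C5 and C2. C6 bears one hydrogen. C2, the neighbour of C8, bears a phenyl ring with a trifluoromethyl group in the para position. C11, C5 and C7 each bear one hydrogen.

Two bonds break in this step: C8-C9 and C6-O3. Each joins a bridgehead to the lactone bridge. O3-C9 rises to a double bond, and C9 leaves with both oxygens as carbon dioxide, `O=C=O`. The six carbons C2, C8, C5, C7, C6 and C11 stay in one ring, and that ring is the benzene ring of the biaryl `F[c:8]1[cH:5][cH:7][cH:6][cH:11][c:2]1-c1ccc(C(F)(F)F)cc1`. C8-C5, C8-C2, C7-C6 and C6-C11, drawn single in the reactant, gain double-bond character. C5-C7 and C2-C11, drawn double in the reactant, become bonds of the benzene ring. In the product, fluorine on C8 and the aryl group on C2 stand on neighbouring ring carbons.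

Energies are electronic, at B3LYP-D3(BJ)/def2-SVP in the gas phase, counted from the minimum at the reactant end of the path; how far a bond has come means the share made of its change in Wiberg bond order between the path's two ends. 12.4 kcal/mol is the barrier, -55.9 kcal/mol the reaction energy. At the saddle point C8-C9 measures 1.75 Å (bond order 0.63) and C6-O3 measures 1.91 Å (bond order 0.46). The 372 steps of its class, computed alike, have a median of 39% for how far the two breaking bonds have come at the saddle point, and eight of ten lie between 36% and 41%; here it is 37% on the mean: this step lies at the lower edge of that span, within a point of its end. Of these steps the half with a reaction energy of -53.4 kcal/mol or under has its saddle points at a median of 39%, the other half at 39%: within a point of each other: in this class the two halves do not part; this step is of the more downhill half. Beside two other classes computed alike, from the most downhill on, each with its median reaction energy and the median of how far the bonds have come at its saddle points: this step's own class, 372 steps: -53.4 kcal/mol, 39%; 119 steps of the kind a [2+2] cycloaddition of two ketenes to a 4-alkylidene beta-lactone (the diketene type): -30.8 kcal/mol, 33%; 72 steps of the kind a [3,3]-sigmatropic shift of an allylic azide (Winstein rearrangement): +3.5 kcal/mol, 52%. In 0 of every 100 steps of this step's class the bond that stands in C8-C9's place is further along at the saddle point than the one in C6-O3's, in 83 the other way round; in 17 the two are level or no call can be made; in this step C6-O3 is the further along. Eight of ten or more of the steps of this step's class keep within 3 points of its median; allow for as much on a next step of the class.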